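Notes to self, starting from the drawing: `COC(=O)C[N+:5](=[CH2:3])[O-:4].C[C:2](CO)=[CH2:8]>>COC(=O)C[N:5]1[CH2:3][C@@:2](C)(CO)[CH2:8][O:4]1`. N5 carries three things: the methylene end C3, the oxygen O4, and a side chain with an ester group. C2 carries a methyl and a hydroxymethyl group, and its neighbour C8 is a methylene end. N5 has the formal positive charge and O4 the formal negative one. C3-C2 forms and O4-C8 forms. C3-N5 drops to a single bond, and C2-C8 drops to a single bond. The product is a five-membered ring, and one of its carbons now has four carbon neighbours.

As drawn, from left to right, this step is a 1,3-dipolar cycloaddition of a nitrone to an alkene.

How high should the climb be from the structures alone? The forecaster judged the barrier from the tetrasubstituted carbon formed at C2. The forecaster expected an exothermic step because two pi bonds would give way to two sigma bonds. The forecaster guessed one figure for the barrier and one for the reaction energy.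

Now the energies: unless something else is named, barriers are counted from the separated molecules and given in electronic energy, in the gas phase, at ωB97M-V/def2-TZVP//B3LYP-D3(BJ)/def2-SVP. The path computed for this step runs through the endo saddle point. The calculation finds a 15.3 kcal/mol barrier above the separated molecules, in electronic energy at ωB97M-V/def2-TZVP//B3LYP-D3(BJ)/def2-SVP in the gas phase. The blind forecast of 13.0 kcal/mol for the barrier in electronic energy above the separated molecules at ωB97M-V/def2-TZVP//B3LYP-D3(BJ)/def2-SVP in the gas phase proved 2.3 kcal/mol too low.

That same saddle point carries other numbers, depending on the kind of energy. With the vibrational ground state included, the count becomes a 16.7 kcal/mol barrier above the separated molecules, in electronic energy with zero-point energy at ωB97M-V/def2-TZVP//B3LYP-D3(BJ)/def2-SVP in the gas phase. Thermal terms come next, and the step to enthalpy gives a 16.1 kcal/mol barrier above the separated molecules, in enthalpy at ωB97M-V/def2-TZVP//B3LYP-D3(BJ)/def2-SVP in the gas phase. Free energy is the next kind, where the harmonic treatment has a 29.6 kcal/mol barrier above the separated molecules, in free energy (harmonic, 1 atm) at ωB97M-V/def2-TZVP//B3LYP-D3(BJ)/def2-SVP in the gas phase. Treating the low modes after Grimme gives a 30.4 kcal/mol barrier above the separated molecules, in free energy (low modes after Grimme, 1 atm) at ωB97M-V/def2-TZVP//B3LYP-D3(BJ)/def2-SVP in the gas phase.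

The standard state of a free energy for dissolved species is a fixed concentration, unit molarity, in place of a fixed gas pressure. Switching to it, the harmonic treatment has a 27.7 kcal/mol barrier above the separated molecules, in free energy (harmonic, 1 M) at ωB97M-V/def2-TZVP//B3LYP-D3(BJ)/def2-SVP in the gas phase. The Grimme treatment at that standard state has a 28.5 kcal/mol barrier above the separated molecules, in free energy (low modes after Grimme, 1 M) at ωB97M-V/def2-TZVP//B3LYP-D3(BJ)/def2-SVP in the gas phase.

Up to here every count began at the separated molecules. Another starting point gives a 26.5 kcal/mol barrier above the complex of the two partners, in electronic energy at ωB97M-V/def2-TZVP//B3LYP-D3(BJ)/def2-SVP in the gas phase. The free-energy count from that complex stands at a 27.0 kcal/mol barrier above the complex of the two partners, in free energy (harmonic, 1 M) at ωB97M-V/def2-TZVP//B3LYP-D3(BJ)/def2-SVP in the gas phase. Counted from the complex of the two partners the barrier in electronic energy at B3LYP-D3(BJ)/def2-SVP in the gas phase is 15.9 kcal/mol higher than counted from the separated molecules. The depth of the complex is no sharp number here: in a double-zeta basis close partners borrow each other's basis functions, and that lowers both the complex and the transition state by a few kcal/mol against the separated molecules.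

Last, where the step leads. The path shows a reaction energy that comes to -24.3 kcal/mol between the minima at the two ends of the path, in electronic energy at ωB97M-V/def2-TZVP//B3LYP-D3(BJ)/def2-SVP in the gas phase. The geometry level shows a reaction energy that comes to -16.9 kcal/mol between the minima at the two ends of the path, in electronic energy at B3LYP-D3(BJ)/def2-SVP in the gas phase. The two sides show a reaction energy that comes to -38.6 kcal/mol between the separate, relaxed molecules of the two sides, in electronic energy at ωB97M-V/def2-TZVP//B3LYP-D3(BJ)/def2-SVP in the gas phase. The blind forecast of -36.0 kcal/mol for the reaction energy in electronic energy between the separate, relaxed molecules of the two sides at ωB97M-V/def2-TZVP//B3LYP-D3(BJ)/def2-SVP in the gas phase proved 2.6 kcal/mol too high.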